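`Clc1ccc([C:4]#[N+:9][S-:3])cc1.CS[CH:8]=[CH2:6]`

Notes to self, for later. Start with the groups on the reacting atoms. On the left, C4 carries a para-chlorophenyl ring and is joined by a triple bond to N9, which has a formal positive charge; N9 is bonded to S3, which has a formal negative charge. In the partner, C8 carries a methylthio group and C6 is the bare methylene end of the double bond.

The step as drawn: `Clc1ccc([C:4]#[N+:9][S-:3])cc1.CS[CH:8]=[CH2:6]>>CS[C@@H:8]1[C:4](c2ccc(Cl)cc2)=[N:9][S:3][CH2:6]1`.

As drawn, from left to right, this step is a 1,3-dipolar cycloaddition of a nitrile sulfide to an alkene.

Reading across the arrow, two bonds form, C4-C8 and S3-C6. C8-C6 drops to a single bond. C4-N9 is triple on the left and double on the right. The product is a five-membered ring of sulfur, nitrogen and three carbons.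

The saddle point and the minima on both sides were optimised at B3LYP-D3(BJ)/def2-SVP; each other level is a single point on those geometries. So what is open: how high is the barrier at each level, and how far apart do the numbers lie?

For the convention: energies are given in electronic energy at B3LYP-D3(BJ)/def2-SVP in the gas phase, unless something else is named, and a barrier is counted from the separated molecules.

The geometry's own level comes first, and there the calculation has a 5.7 kcal/mol barrier in electronic energy above the separated molecules at B3LYP-D3(BJ)/def2-SVP in the gas phase. Keeping the functional and changing the basis set, the same geometries give a 9.3 kcal/mol barrier in electronic energy above the separated molecules at B3LYP-D3(BJ)/def2-TZVP//B3LYP-D3(BJ)/def2-SVP in the gas phase. Changing the functional instead, those geometries give a 5.2 kcal/mol barrier in electronic energy above the separated molecules at PBE0-D3(BJ)/def2-SVP//B3LYP-D3(BJ)/def2-SVP in the gas phase.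

Now the reaction energies, in the same order. The step has a reaction energy in electronic energy between the separate, relaxed molecules of the two sides at B3LYP-D3(BJ)/def2-SVP in the gas phase that comes to -44.7 kcal/mol. The next level, on the same geometries, yields a reaction energy in electronic energy between the separate, relaxed molecules of the two sides at B3LYP-D3(BJ)/def2-TZVP//B3LYP-D3(BJ)/def2-SVP in the gas phase that comes to -40.3 kcal/mol. The remaining level, again on those geometries, yields a reaction energy in electronic energy between the separate, relaxed molecules of the two sides at PBE0-D3(BJ)/def2-SVP//B3LYP-D3(BJ)/def2-SVP in the gas phase that comes to -53.6 kcal/mol.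

Back to the barrier: how large is each shift against the geometry's own level? Taking the basis set change to begin with, going from B3LYP-D3(BJ)/def2-SVP to B3LYP-D3(BJ)/def2-TZVP//B3LYP-D3(BJ)/def2-SVP, in electronic energy in the gas phase, raises the barrier, counted from the separated molecules, by 3.6 kcal/mol. Then for the change of functional, going from B3LYP-D3(BJ)/def2-SVP to PBE0-D3(BJ)/def2-SVP//B3LYP-D3(BJ)/def2-SVP, in electronic energy in the gas phase, moves the barrier, counted from the separated molecules, by 0.5 kcal/mol, which counts as about the same. Outside that comparison, ωB97M-V/def2-TZVP, which benchmarks usually find more accurate, gives this step a reaction energy of -51.3 kcal/mol on the same geometries. ωB97M-V/def2-TZVP also gives this step a barrier of 10.7 kcal/mol, though there it is not clearly the better level.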